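I start with what is drawn. The azide is `C=CN=[N+]=[N-]` and the alkene partner is `C=C(C)C(C)=O`, joined as `C=C[N:8]=[N+:5]=[N-:4].CC(=O)[C:7](C)=[CH2:6]>>C=C[N:8]1[N:5]=[N:4][C@@:7](C)(C(C)=O)[CH2:6]1`. The second pair differs in the alkene, `C=C(C)C(C)C`, and is joined as `C=C[N:8]=[N+:5]=[N-:4].CC(C)[C:7](C)=[CH2:6]>>C=C[N:8]1[N:5]=[N:4][C@@:7](C)(C(C)C)[CH2:6]1`. N8 carries a vinyl group. C6 is a bare methylene end. C7 carries a methyl group and one more group, acetyl in one member and isopropyl in the other.

Now the bonds. The azide ends are N4 and N8. N8-C6 forms and N4-C7 forms, and a ring of five atoms closes. C6-C7 drops to a single bond, and N8-N5 does too. The varied group stands directly on C7. That atom takes on a new bond.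

What should this one change do? The forecaster reasoned that the acetyl group would pull electron density out of the alkene double bond. It reasoned that this would bring the alkene's empty orbital closer to the azide's donor orbital. The isopropyl group was thought to make the alkene a poorer acceptor. The forecaster thought a branched group on C7 would stand in the way of N4. The forecaster concluded that the acetyl member should have the lower barrier. A size for the gap was guessed as well.

What follows is electronic energy at ωB97M-V/def2-TZVP on geometries from B3LYP-D3(BJ)/def2-SVP in the gas phase, with each barrier counted from the separated molecules, wherever nothing else is named. The blind forecast that the acetyl member would have the lower barrier holds: the barrier in electronic energy above the separated molecules at ωB97M-V/def2-TZVP//B3LYP-D3(BJ)/def2-SVP in the gas phase for the acetyl member, 18.6 kcal/mol, is lower than that for the isopropyl member, 21.1 kcal/mol. Now the size of the gap: the blind forecast of 3.0 kcal/mol for the gap by which the acetyl member would lie below the other, both barriers taken in electronic energy above the separated molecules at ωB97M-V/def2-TZVP//B3LYP-D3(BJ)/def2-SVP in the gas phase, came out 0.5 kcal/mol too large, which counts as a hit. With isopropyl on C7 in place of acetyl, the barrier in electronic energy above the separated molecules at ωB97M-V/def2-TZVP//B3LYP-D3(BJ)/def2-SVP in the gas phase of the isopropyl member lies 2.5 kcal/mol above that of the acetyl member.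

I go to the transition states now, one member beside the other. The bond orders are of Wiberg's kind, in the IAO basis and the charges are IAO charges, at B3LYP-D3(BJ)/def2-SVP. The group stands on C7. I ask about N4-C7 at this point. The calculation finds that the share of its change in bond order that N4-C7 has made at the transition state of the isopropyl member, 35%, is larger than that at the transition state of the acetyl member, 29%. Then I take N8-C6, the new bond at the methylene end. The two members are about the same in the share of its change in bond order that N8-C6 has made and the charge on N4, all at the transition state. I note the position of the saddle point too: the transition state is early in both members.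

Where does each step end? The reaction energy in electronic energy between the separate, relaxed molecules of the two sides at ωB97M-V/def2-TZVP//B3LYP-D3(BJ)/def2-SVP in the gas phase for the acetyl member, -32.2 kcal/mol, is higher than that for the isopropyl member, -35.3 kcal/mol. I check the level that built the geometries as well. There, the barrier in electronic energy above the separated molecules at B3LYP-D3(BJ)/def2-SVP in the gas phase for the acetyl member, 11.9 kcal/mol, is lower than that for the isopropyl member, 14.2 kcal/mol.

Now the charges on the reacting atoms. I begin at the nitrogen end, where N8 carries -0.15 e on N8 at the transition state of the acetyl member, and -0.17 e on N8 at the transition state of the isopropyl member. I move to the carbon with the varied group. On that atom, the charge on C7 at the transition state of the acetyl member, -0.06 e, is more negative than that at the transition state of the isopropyl member, 0.03 e. I finish at the methylene end. For this atom, the charge on C6 at the transition state of the isopropyl member, -0.25 e, is more negative than that at the transition state of the acetyl member, -0.21 e.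

Does the charge on C6 go along with the barrier in this pair?

In this pair the lower barrier in electronic energy above the separated molecules at ωB97M-V/def2-TZVP//B3LYP-D3(BJ)/def2-SVP in the gas phase goes with the less negative charge on C6 at the transition state.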